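`C/[N:5]=[NH+:7]\[C-:3](C)O.[H][H]`

Two bonds have to be made in this step, C3-Ha and N5-Hb, and one has to be broken, Ha-Hb. The reacting molecules are `C/[N:5]=[NH+:7]\[C-:3](C)O` and dihydrogen, `[H][H]`. In the drawn structure of the three-atom partner, C3 carries a formal negative charge, a methyl group and a hydroxyl group; its neighbour N7 carries a hydrogen and a formal positive charge and is drawn with a double bond to N5, which bears a methyl group. The two hydrogen atoms are delivered to the two ends of this unit, Ha to C3 and Hb to N5, while N7 in the middle keeps the hydrogen it already had. The product is `C[NH:5][NH:7][CH:3](C)O`, a neutral molecule drawn with single bonds only, in which the formal charges of the starting material are gone.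

The whole event is written as `C/[N:5]=[NH+:7]\[C-:3](C)O.[H][H]>>C[NH:5][NH:7][CH:3](C)O`. The saddle point and the minima on both sides of it were optimised at B3LYP-D3(BJ)/def2-SVP in the gas phase, and every other level discussed below is a single point on those geometries. What this case can show is limited to four levels and one saddle point. Two questions are open. How high is the barrier to splitting Ha-Hb across the ends C3 and N5? And by how much does that number differ once the energy is evaluated at another level?

A convention is needed at this point: what follows is electronic energy at B3LYP-D3(BJ)/def2-SVP in the gas phase wherever nothing else is named, with each barrier counted from the separated molecules.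

The shifts come before the barriers themselves. With the dispersion term of the geometry's own level left out, going from B3LYP-D3(BJ)/def2-SVP to B3LYP/def2-SVP//B3LYP-D3(BJ)/def2-SVP, in electronic energy in the gas phase, raises the barrier, counted from the separated molecules, by 3.2 kcal/mol. For the next level, going from B3LYP-D3(BJ)/def2-SVP to M06-2X/def2-TZVP//B3LYP-D3(BJ)/def2-SVP, in electronic energy in the gas phase, raises the barrier, counted from the separated molecules, by 5.0 kcal/mol. Finally, going from B3LYP-D3(BJ)/def2-SVP to ωB97M-V/def2-TZVP//B3LYP-D3(BJ)/def2-SVP, in electronic energy in the gas phase, raises the barrier, counted from the separated molecules, by 1.9 kcal/mol.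

As for the heights in the same order of levels, with the saddle point and the minima on both sides kept as optimised at B3LYP-D3(BJ)/def2-SVP, the barrier in electronic energy above the separated molecules in the gas phase comes to 14.4 kcal/mol at B3LYP-D3(BJ)/def2-SVP, 17.5 kcal/mol at B3LYP/def2-SVP, 19.4 kcal/mol at M06-2X/def2-TZVP and 16.3 kcal/mol at ωB97M-V/def2-TZVP.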